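In `C[C:3](=[S:7])[O:1][c:8]1ccc(C2CC2)cc1>>C[C:3]([S:7][c:8]1ccc(C2CC2)cc1)=[O:1]`, the bond C8-S7 has to be made and the bond C8-O1 has to be broken. Reading the two sides, C8 is a ring carbon of the arene, bonded to O1 on the left and to S7 on the right, while C3 is bonded to both O1 and S7 on each side. O1-C3 rises to a double bond and C3-S7 drops to a single bond. The three-membered ring on the arene is the same on both sides.

As drawn, from left to right, this step is a 1,3 shift of an aryl group from oxygen to sulfur in O-aryl thiono compounds.

What has to be known before a barrier means anything? The level, to begin with. The saddle point and the minima on both sides were optimised at B3LYP-D3(BJ)/def2-SVP in gas phase, and every other level here is a single point on those geometries. That leaves three open questions. What does each single point do to the barrier? How high is the barrier at each level? Where does the product lie against the reactant?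

What follows is electronic energy at B3LYP-D3(BJ)/def2-SVP in the gas phase, with each barrier counted from the reactant at its lowest located minimum, wherever nothing else is named.

The shifts come ahead of the barriers, and a careful reader takes them one level at a time. In electronic energy in the gas phase, the change from B3LYP-D3(BJ)/def2-SVP to M06-2X/6-31G(d)//B3LYP-D3(BJ)/def2-SVP raises the barrier, counted from the reactant at its lowest located minimum, by 6.0 kcal/mol. Does a single point with the basis set of the geometry unchanged leave the number where it stood? In electronic energy in the gas phase, the change from B3LYP-D3(BJ)/def2-SVP to ωB97X-D/def2-SVP//B3LYP-D3(BJ)/def2-SVP raises the barrier, counted from the reactant at its lowest located minimum, by 4.4 kcal/mol. What if the basis set of that level is the one thing exchanged? In electronic energy in the gas phase, the change from B3LYP-D3(BJ)/def2-SVP to ωB97X-D/6-311+G(d,p)//B3LYP-D3(BJ)/def2-SVP raises the barrier, counted from the reactant at its lowest located minimum, by 2.1 kcal/mol. One single point remains. In electronic energy in the gas phase, the change from B3LYP-D3(BJ)/def2-SVP to ωB97M-V/def2-TZVP//B3LYP-D3(BJ)/def2-SVP raises the barrier, counted from the reactant at its lowest located minimum, by 2.2 kcal/mol.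

A shift alone leaves open where the saddle point stands, so what are the barriers themselves? The starting level has a barrier of 42.7 kcal/mol above the reactant at its lowest located minimum, in electronic energy at B3LYP-D3(BJ)/def2-SVP in the gas phase. The single point of the opening shift stands at a barrier of 48.7 kcal/mol above the reactant at its lowest located minimum, in electronic energy at M06-2X/6-31G(d)//B3LYP-D3(BJ)/def2-SVP in the gas phase. The next one comes to a barrier of 47.1 kcal/mol above the reactant at its lowest located minimum, in electronic energy at ωB97X-D/def2-SVP//B3LYP-D3(BJ)/def2-SVP in the gas phase. Then comes a barrier of 44.8 kcal/mol above the reactant at its lowest located minimum, in electronic energy at ωB97X-D/6-311+G(d,p)//B3LYP-D3(BJ)/def2-SVP in the gas phase. The remaining single point has a barrier of 44.9 kcal/mol above the reactant at its lowest located minimum, in electronic energy at ωB97M-V/def2-TZVP//B3LYP-D3(BJ)/def2-SVP in the gas phase.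

One question remains, the energy of the whole step. For the starting level the calculation has a reaction energy of -11.2 kcal/mol between the reactant and the product, each at its lowest located minimum, in electronic energy at B3LYP-D3(BJ)/def2-SVP in the gas phase. Next comes a reaction energy of -8.8 kcal/mol between the reactant and the product, each at its lowest located minimum, in electronic energy at M06-2X/6-31G(d)//B3LYP-D3(BJ)/def2-SVP in the gas phase. Then stands a reaction energy of -10.6 kcal/mol between the reactant and the product, each at its lowest located minimum, in electronic energy at ωB97X-D/def2-SVP//B3LYP-D3(BJ)/def2-SVP in the gas phase, and beside that a reaction energy of -12.5 kcal/mol between the reactant and the product, each at its lowest located minimum, in electronic energy at ωB97X-D/6-311+G(d,p)//B3LYP-D3(BJ)/def2-SVP in the gas phase. The series closes with a reaction energy of -12.4 kcal/mol between the reactant and the product, each at its lowest located minimum, in electronic energy at ωB97M-V/def2-TZVP//B3LYP-D3(BJ)/def2-SVP in the gas phase.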